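`c1cncc(/[N:7]=[CH:9]/[C:5]2=[C:6]([CH3:1])CCC2)c1>>c1cncc([NH:7]/[CH:9]=[C:5]2/CCC[C:6]2=[CH2:1])c1`

`C1CC(/[N:7]=[CH:9]/[C:5]2=[C:6]([CH3:1])CCC2)C1>>C1CC([NH:7]/[CH:9]=[C:5]2/CCC[C:6]2=[CH2:1])C1`

Taken from left to right as drawn, each of the two reactions is a [1,5] sigmatropic shift of hydrogen from a methyl group, cis to the imine carbon and facing the lone pair of nitrogen, to the nitrogen of a 1-azadiene, giving a dienamine.

Both the 3-pyridyl member and the cyclobutyl member are built on one five-membered carbon ring with two neighbouring substituted ring atoms, and their reacting atoms carry the same labels. On the left-hand side of each reaction stands an imine: C9 links N7 to the ring carbon C5, and the neighbouring ring carbon C6 carries the methyl carbon C1, which holds H1. On the right-hand side stands the dienamine, in which the former H1 is bound to N7 and C1 is a methylene end on C6. For both members the bond H1-N7 forms and the bond H1-C1 breaks. C1-C6 rises to a double bond and C5-C9 rises to a double bond; C6-C5 drops to a single bond and C9-N7 drops to a single bond. The one group that is changed is the substituent on N7: a 3-pyridyl ring in the 3-pyridyl member, a cyclobutyl ring in the cyclobutyl member. This group stands directly on a reacting atom: on both sides of each reaction its attachment carbon is one bond from N7 and two bonds from C9. The ring nitrogen of the 3-pyridyl group stands three bonds from N7.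

Right-hand side less left-hand side, taken between the reactant and the product, each at its lowest located minimum: that is either member's reaction energy; neither kind of energy has structures of its own: structures and harmonic frequencies are those of B3LYP-D3(BJ)/def2-SVP; the four reaction energies are computed at B3LYP-D3(BJ)/def2-SVP for the gas phase; lower means further towards the negative; at 1.0 kcal/mol or less apart, two reaction energies are too close to call; in the free energies the temperature is 298.15 K and each molecule is an ideal gas at 1 atm. The 3-pyridyl member's reaction energy in electronic energy amounts to 5.3 kcal/mol, the cyclobutyl member's to 6.7 kcal/mol; the two differ by 1.4 kcal/mol, with the 3-pyridyl member the lower. In free energy the reaction energy of the 3-pyridyl member is 6.3 kcal/mol and that of the cyclobutyl member 7.8 kcal/mol; the two differ by 1.5 kcal/mol, with the 3-pyridyl member the lower. The cyclobutyl member's reaction energy less the 3-pyridyl member's equals the energy of an exchange on paper, in which the cyclobutyl member's reaction runs forwards and the 3-pyridyl member's backwards. The step from electronic energy to free energy changes the reaction energy of the 3-pyridyl member by +1.0 kcal/mol and that of the cyclobutyl member by +1.1 kcal/mol; that takes the difference from +1.4 kcal/mol to +1.5 kcal/mol: a change of 0.1 kcal/mol. The count for this class covers 146 pairs built from 120 reactions: signs aside, the median is 1.1 kcal/mol for a reaction energy's shift and 0.5 kcal/mol for a difference's change, and 0.9 kcal/mol bounds the change in eight pairs out of ten; for the 95 pairs that can be ranked in electronic energy, the ranking in free energy is the same in 80, reversed in none and too close to call in 15; this pair was itself counted for the class. In the case of one more pair from this class, no correction is applied: the difference in electronic energy is taken over in free energy, and eight times out of ten that misses by 0.9 kcal/mol or less; the ranking is kept in 80 of 95 ranked pairs; for a single reaction energy the median shift is 1.1 kcal/mol: at least twice a difference's 0.5 kcal/mol; agreement between the two settings is counted; the accuracy of the harmonic treatment is a separate matter. Held against that rule, this pair's difference changes by 0.1 kcal/mol, within the rule's 0.9 kcal/mol; and the 3-pyridyl member keeps the lower reaction energy from electronic energy to free energy.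

How often such an estimate holds was counted on some computed cases of the class; for further cases it may hold less often.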